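On seeing `c1c(O)[c:4](OC)[cH:3][c:1](-c2nc(N[C@H](C)c3cc(NC(=O)c4cnccc4)ccc3)cnc2)c1.[CH3:5]>>O=C(Nc1cccc([C@H](Nc2cncc([C:1]3C=CC(O)=[C:4](OC)[C@@H:3]3[CH3:5])n2)C)c1)c1cccnc1` the forecaster thought of a cyclohexadienyl-type radical as the product. As drawn, the step is an addition of a small carbon radical to a ring carbon of a six-membered aromatic ring. In the substrate, C3 carries a hydrogen and stands between C4, which bears the methoxy group, and C1, which bears the pyrazine ring. The ring carbon next to C4 on its other side carries the hydroxyl group. C3-C5 forms between C3 and the methyl radical. In the product as drawn, C3-C1 and C4-C3 drop to single bonds.

The forecaster reasoned that attack at C3 would place the unpaired electron on C1 and on the ring carbons ortho and para to the new centre. It reasoned that the pyrazine ring next to C1 would delocalise that spin and lower the electronic barrier relative to benzene. It also reasoned that the methyl radical would be close to nucleophilic or neutral in polarity, and that the pyrazine ring should help slightly. The hydroxyl and methoxy groups were thought to do little or mildly oppose the addition. The forecaster judged that the neighbouring methoxy group would cost little against so small a radical. The forecaster argued that joining two species into one at a standard state would cost translational and rotational entropy, and that new low-frequency modes would offset part of that cost. It concluded that this cost should come on top of the electronic barrier in the free energy. The forecaster reasoned that an exothermic step would have a moderately early transition state, with the forming C3-C5 bond long there.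

Turning to the calculation, counting starts at the separate molecules, with gas-phase free energy (298 K and 1 atm, low modes treated after Grimme). A neural network potential named OrbMol v2 yielded the energies and coordinates. The addition of the methyl radical to C3 has a barrier that comes to 17.0 kcal/mol. The blind guess of 18.0 kcal/mol for the barrier came out 1.0 kcal/mol too high. The step also carries a reaction energy of -5.1 kcal/mol between the isolated, relaxed molecules of both sides. The barrier rests on a single initial conformer.

The ring bonds around C3 come next, with C3-C1 measuring 1.40 Å in the path's first minimum and a C4-C3 distance of 1.38 Å at the start of the path. Then come a C3-C1 distance of 1.42 Å at the saddle point and a C4-C3 distance of 1.41 Å at the transition state. Subsequently the optimised structures show a C3-C1 length of 1.51 Å at the path's product end and a C4-C3 distance of 1.50 Å in the path's last minimum. For the new bond the calculation shows a C3-C5 separation of 1.55 Å at the product end of the path, set against a C3-C5 distance of 2.20 Å in the transition state. The guess of 2.30 Å for C3-C5 lay 0.10 Å too long. The potential approximates ωB97M-V in def2-TZVPD. The energy of the separated reactants was raised by four tenths of a kcal/mol, to agree with DFT on related steps.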